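`C=[CH:9][C:1]1(C)[N:4]=[C:7]1N`

Which bonds change in this step, and what barrier belongs to it in two kinds of calculation? Read from the drawing, a vinyl group and a methyl group sit on C1, an amino group sits on C7, and N4 is bonded to both of these carbons in `C=[CH:9][C:1]1(C)[N:4]=[C:7]1N>>C=[CH:9][C:7]1(N)[N:4]=[C:1]1C`. What is called its class here: steps of two public data sets, computed anew, whose bonds form, break and change in order between the same elements and in the same pattern as this one's. The reactant is a three-membered ring of two carbons and one nitrogen, with a carbon-nitrogen double bond in the ring. C1 is the ring carbon with four single bonds: to N4, to the other ring carbon C7, to the methyl carbon and to C9, the vinyl carbon bonded to the ring. C7 is the ring carbon with the double bond to N4, and its single bonds go to C1 and to the nitrogen of the amino group. N4 bears neither a substituent nor a hydrogen. C9 bears one hydrogen and is double-bonded to the methylene end of the vinyl group. The two structures hold the same atoms and neither carries a formal charge, so reactant and product are isomers. The change takes in four bonds among C1, N4, C7 and C9. C7-C9 forms and C1-C9 breaks in the same step, and the vinyl group passes from C1 to C7. C1-N4 rises to a double bond, and C7-N4 drops to a single bond. The product is again a three-membered ring of two carbons and one nitrogen. What is new in it is the arrangement at the reacting atoms: C7 now bears the amino group and the vinyl group on four single bonds, and C1 bears the methyl group and the double bond to N4. Counted from the minimum at the reactant end of the path: electronic energies, gas phase, geometries from B3LYP-D3(BJ)/def2-SVP throughout. From B3LYP/def2-SVP to B3LYP-D3(BJ)/def2-SVP this step's barrier goes from 82.0 kcal/mol to 81.3 kcal/mol: by -0.7 kcal/mol. In its class, 135 steps computed alike, the same change comes to -0.6 kcal/mol in the median and to between -1.4 kcal/mol and +0.3 kcal/mol in eight of ten: this step lies inside that span. For a next step of this class computed alike: add the class's median to the barrier at B3LYP/def2-SVP and allow for 0.9 kcal/mol: in eight of ten or more of these steps the sum lay that near the barrier at B3LYP-D3(BJ)/def2-SVP. For this step too the sum came within the allowance: 81.4 kcal/mol, 0.1 kcal/mol from its barrier at B3LYP-D3(BJ)/def2-SVP; taken as it is, the barrier at B3LYP/def2-SVP misses that at B3LYP-D3(BJ)/def2-SVP by 0.7 kcal/mol; this step is itself among the 135 steps counted.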